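`CCOC(=O)/[CH:5]=[CH:4]/[O:3][CH2:2][C:8]#[CH:1]>>CCOC(=O)[C@H:5]([CH:1]=[C:8]=[CH2:2])[CH:4]=[O:3]`

`O=C(C(F)(F)F)/[CH:5]=[CH:4]/[O:3][CH2:2][C:8]#[CH:1]>>O=C(C(F)(F)F)[C@@H:5]([CH:1]=[C:8]=[CH2:2])[CH:4]=[O:3]`

As drawn, from left to right, either reaction is a propargyl Claisen-type [3,3]-sigmatropic rearrangement to an allene.

The two reactants differ at one place, the group on C5: the ethoxycarbonyl member carries an ethoxycarbonyl group there, and the trifluoroacetyl member carries a trifluoroacetyl group. Each group joins C5 through its carbonyl carbon, which bears an ethoxy group in the ethoxycarbonyl member and a trifluoromethyl group in the trifluoroacetyl member. Each reactant is an ether whose oxygen, O3, links two carbon chains. On one side stands the methylene carbon C2, bonded to C8, and C8 is triply bonded to the terminal carbon C1. On the other side stands C4, doubly bonded to C5. In both reactions C5-C1 forms and O3-C2 breaks, and the atoms C1, C8, C2, O3, C4 and C5 form a ring of six atoms at the transition state. The changed group therefore sits directly on an atom that gains a bond. C4-O3 rises to a double bond, C2-C8 rises to a double bond, and C5-C4 drops to a single bond. C8-C1, triple in the reactant, is double in the product. Each product has on C5 a hydrogen, the changed group, an aldehyde group made of C4 and O3, and an allene chain running through C1 and C8 to a methylene end at C2.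

The energies at both levels rest on the geometries optimised at B3LYP-D3(BJ)/def2-SVP; gaps of 1.0 kcal/mol or less are left uncalled; electronic energy and the gas phase apply to every barrier here; the zero of both barriers is the reactant at its lowest located minimum.

The barriers at M06-2X/def2-TZVP are 36.2 kcal/mol for the ethoxycarbonyl member and 37.8 kcal/mol for the trifluoroacetyl member: the ethoxycarbonyl member has the lower barrier, by 1.6 kcal/mol.

For the ethoxycarbonyl member the barrier at ωB97M-V/def2-TZVP is 34.7 kcal/mol, for the trifluoroacetyl member it is 36.1 kcal/mol; the gap is 1.4 kcal/mol, and the lower barrier is the ethoxycarbonyl member's.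

The ethoxycarbonyl member's barrier moves by -1.5 kcal/mol from M06-2X/def2-TZVP to ωB97M-V/def2-TZVP, the trifluoroacetyl member's by -1.7 kcal/mol: the gap (the trifluoroacetyl member's barrier less the ethoxycarbonyl member's) goes from +1.6 kcal/mol to +1.4 kcal/mol and so moves by 0.2 kcal/mol.

Among 80 counted pairs that 55 reactions of the class form, 1.5 kcal/mol is the median size of a barrier's move and 0.3 kcal/mol that of a gap's; eight of ten gaps move by 0.6 kcal/mol or less; of the 67 pairs with a called gap at M06-2X/def2-TZVP the order is the same at ωB97M-V/def2-TZVP for 65, the other way round for none and too close to call for 2; this pair is one of those counted.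

If a further pair of this class is in question, carry the gap over from M06-2X/def2-TZVP to ωB97M-V/def2-TZVP unchanged and allow 0.6 kcal/mol, which covers eight cases of ten; the barriers themselves move at least twice as far: 1.5 kcal/mol in the median against 0.3 kcal/mol; none of these numbers says how accurate either level is.

For this pair the gap's move is 0.2 kcal/mol: within the 0.6 kcal/mol that covers eight cases of ten; and the order stands: the lower barrier is the ethoxycarbonyl member's at M06-2X/def2-TZVP and at ωB97M-V/def2-TZVP.

How often such an estimate holds was counted on some computed cases of the class; for further cases it may hold less often.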